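Question: for the step `O=[C:1]1C=C[CH:9]([OH:3])[O:7]1>>O=[C:1](/C=C\[CH:9]=[O:7])[OH:3]`, say which bonds change, describe the transition state, and give the barrier in both directions.

The bonds change in a ring of four atoms: C1, O7, C9 and O3. In the reactant `O=[C:1]1C=C[CH:9]([OH:3])[O:7]1` three of its sides are bonds. C1 is a carbonyl carbon that stands in the ring of the drawn molecule and is bonded to the ring oxygen O7. O7 is bonded to C9, and C9 carries one hydrogen and the hydroxyl oxygen O3. The fourth side, between O3 and C1, is open. In the product `O=[C:1](/C=C\[CH:9]=[O:7])[OH:3]` the ring of the reactant is gone and an open chain is drawn. The hydroxyl group stands on C1, which makes a carboxylic acid group, and C9 with O7 is an aldehyde group. The carbon-carbon double bond between the two ends is drawn cis on both sides and is no part of the ring of four reacting atoms.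

Reading the two drawings side by side gives the list of changes. C1-O3 forms. C1-O7 breaks. C9-O3 breaks. C9-O7 rises to a double bond. The hydrogen on O3 remains bonded to O3 in both drawings, so the hydroxyl group changes its carbon as a whole. Two questions are open. How long are the three forming and breaking sides of the ring at the saddle point? Which of them has come how far?

On the distances, the calculation gives 2.02 Å for C1-O3 and 2.33 Å for C1-O7 and 1.60 Å for C9-O3 at the transition state. To say how far each bond has come needs a measure: bond orders are Wiberg bond orders in the IAO basis and charges are IAO charges, at B3LYP-D3(BJ)/def2-SVP on the data set's geometries. For the bond between the carbonyl carbon and the ring oxygen the calculation finds that C1-O7 has made 82% of its change in bond order at the transition state. For the two bonds of the hydroxyl oxygen it finds that C1-O3 has made 28% of its change in bond order, and that C9-O3 has made 34% of its change in bond order. Set against the new bond at the same carbon, C1-O7 is further along than C1-O3 at the transition state. How evenly the changes are spread is given by a synchronicity of 0.65 at the transition state. What of the fourth side? The calculation gives a C9-O7 bond order of 1.34 at the transition state. Does the saddle point look like one of the two sides? The calculation finds that on average the three forming and breaking bonds stand at 48% of their change in bond order, and this is a central transition state.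

Now the energies, for which the level is B3LYP-D3/TZVP in the gas phase and the energies are given in electronic energy, unless something else is named; a barrier is counted from the reactant as the data set optimised it on its own. The RGD1 data set reports no path followed from this saddle point at a DFT level; it assigned the saddle point to this reaction with a trained classifier; the energies, at B3LYP-D3/TZVP, are the set's own, and the bond orders and charges are ours, at B3LYP-D3(BJ)/def2-SVP on the set's geometries. For the forward direction the calculation gives a barrier of 62.4 kcal/mol in electronic energy at B3LYP-D3/TZVP in the gas phase (above the reactant as the data set optimised it on its own). How do the two sides compare? The calculation gives a reaction energy in electronic energy at B3LYP-D3/TZVP in the gas phase (between the molecules of the two sides, each as the data set optimised it on its own) that comes to -0.4 kcal/mol. For the way back it gives a reverse barrier of 62.8 kcal/mol in electronic energy at B3LYP-D3/TZVP in the gas phase (above the product as the data set optimised it on its own).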